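What has to happen to the bonds in `C[C:7]#[N+:6][O-:5].O=C1C=CC(=O)[CH:4]=[C:1]1Cl>>C[C:7]1=[N:6][O:5][C@H:4]2C(=O)C=CC(=O)[C@@:1]12Cl`, and how does the barrier of this step depend on the kind of calculation?

Two bonds have to be made here, C7-C1 and O5-C4. The step drawn here, read from left to right, is a 1,3-dipolar cycloaddition of a nitrile oxide to an alkene.

Let us look at each partner in turn. The nitrile oxide is a chain of three atoms, C7, N6 and O5, with a methyl group on C7. C7 is triply bonded to N6, which carries a formal positive charge, and O5 is singly bonded to N6 and carries a formal negative charge. The alkene partner is a chlorobenzoquinone: a six-membered ring with two carbonyl groups opposite each other and two carbon-carbon double bonds between them. The reacting double bond is C1-C4. C1 bears the chlorine atom, C4 bears a hydrogen atom, and each of them is joined to one of the carbonyl carbons. The second ring double bond carries no label and stays as drawn.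

C7, the carbon with the methyl group, is to bond to C1, the carbon with the chlorine. O5 is to bond to C4, the carbon with the hydrogen. In the same step C1-C4 drops to a single bond, and C7-N6 goes from a triple bond to a double bond.

The product carries no formal charges. Its new feature is a five-membered ring of C7, N6, O5, C4 and C1, fused to the six-membered ring along C1-C4. C1 now bears chlorine, C7, C4 and a carbonyl carbon, and C4 bears hydrogen, O5, C1 and a carbonyl carbon.

Gas phase, electronic energies, barriers from the separated molecules; the geometries come from B3LYP-D3(BJ)/def2-SVP. At B3LYP-D3(BJ)/def2-SVP this step's barrier is 5.8 kcal/mol, at ωB97M-V/def2-TZVP 10.4 kcal/mol: a move by +4.6 kcal/mol. Among the 1,453 steps of its class computed alike the median move is +4.9 kcal/mol; between +3.8 kcal/mol and +5.7 kcal/mol lie eight of ten: this step lies inside that span. A next step of this class computed alike: its barrier at B3LYP-D3(BJ)/def2-SVP plus the class's median, give or take 1.1 kcal/mol, is what to expect at ωB97M-V/def2-TZVP: it held in eight of ten or more of these steps. This step's own sum, 10.7 kcal/mol, misses its barrier at ωB97M-V/def2-TZVP by 0.3 kcal/mol: within the allowance.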